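Trust nothing that the drawing does not show. The reaction as drawn is `C[c:1]1nc[cH:5][n:3][n:6]1.COc1ccc([C:8]#[CH:7])cc1>>COc1ccc(-[c:8]2[cH:5]cn[c:1](C)[cH:7]2)cc1.[N:3]#[N:6]`. The ring of `C[c:1]1nc[cH:5][n:3][n:6]1` has six atoms, three of them nitrogen. C1 carries the methyl group and is bonded to N6 and to an unlabelled ring nitrogen. C5 carries a hydrogen and is bonded to N3. N3 and N6 are bonded to each other. In `[CH:7]#[C:8]c1ccc(OC)cc1` the triple bond C7-C8 has a hydrogen on C7 and a methoxy-substituted benzene ring on C8. Two bonds must form, C1-C7 and C5-C8, and two must break, C1-N6 and N3-C5. N3-N6 is a ring bond on the left and the triple bond of `N#N` on the right. C7-C8 is a triple bond on the left and a ring bond on the right. What remains, `COc1ccc(-[c:8]2[cH:5]cn[c:1](C)[cH:7]2)cc1`, has a six-membered ring with one nitrogen. In that ring C7 stands between C1, with the methyl group, and C8, with the benzene ring.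

What kind of step is this? The step drawn here, read from left to right, is a Diels-Alder reaction of a triazine or pyridazine with an alkyne in which dinitrogen leaves in the same kinetic step. From the saddle point the path followed at this level leads down to the aromatic ring and dinitrogen and passes the bicyclic adduct's geometry without stopping at a minimum.

Two definitions come next. The setting, unless another is named: electronic energy, B3LYP-D3(BJ)/def2-SVP, the gas phase, with a barrier measured from the complex of the two partners. By bond order is meant the Wiberg bond order in the IAO basis, by charge the IAO charge.

Where does the transition state lie? The transition state lies at 16% of the stretch of the path in which the bonds change. How far apart are C1 and C7, and C5 and C8, at the saddle point? The point at 16% of the stretch of the path in which the bonds change has an electronic energy at B3LYP-D3(BJ)/def2-SVP in the gas phase of 26.9 kcal/mol above the complex of the two partners, with 2.05 Å for C1-C7 (bond order 0.41), 2.29 Å for C5-C8 (0.28), 1.40 Å for C1-N6 (1.18), 1.37 Å for N3-C5 (1.29). Which has come further, C1-C7 or N3-C5? C1-C7 is further along than N3-C5 at the transition state. And C5-C8 against C1-N6? At the transition state, C5-C8 and C1-N6 are about equally far along. Early or late, by the four bonds? At the transition state the four forming and breaking bonds stand, on average, at 20% of their change in bond order; under 40% counts as early and over 60% as late, so it is early; the per cent of the stretch measures something else, the place on the way.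

What does the climb cost? The calculation gives a barrier of 26.9 kcal/mol in electronic energy above the complex of the two partners at B3LYP-D3(BJ)/def2-SVP in the gas phase. Beside it stands a barrier of 28.5 kcal/mol in electronic energy above the complex of the two partners at ωB97M-V/def2-TZVP//B3LYP-D3(BJ)/def2-SVP in the gas phase.

Do the four bonds change together or one after the other? Along the path C1-C7 changes before C1-N6, and along the path N3-C5 lags behind C5-C8. Where is each bond half changed? C1-C7 is half changed at 25% of the stretch of the path in which the bonds change, and C5-C8 is half changed at 32% of that stretch. And the two bonds that must break? C1-N6 is half changed at 67% of that stretch, and N3-C5 is half changed at 68% of that stretch. The path runs in two stages through a single transition state, with no minimum between them.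

Now check the two bonds that must break: how long are C1-N6 and N3-C5 further down the path? The point at 75% of the stretch of the path in which the bonds change has an electronic energy at B3LYP-D3(BJ)/def2-SVP in the gas phase of 21.8 kcal/mol below the complex of the two partners, with 1.47 Å for C1-C7 (bond order 1.12), 1.47 Å for C5-C8 (1.10), 1.83 Å for C1-N6 (0.52), 1.79 Å for N3-C5 (0.56). From the point at 75% of that stretch the energy has 71.1 kcal/mol yet to fall to the minimum at the product end of the path. The step comes out with a reaction energy of -92.9 kcal/mol in electronic energy between the minima at the two ends of the path at B3LYP-D3(BJ)/def2-SVP in the gas phase.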